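What did the forecaster have to go on? Only the drawn structures, the list of bonds that change, and the method to be used; no energy, no length, no bond order. The two molecules are these: partner A is `CC(=O)[C:7]#[N+:8][O-:5]`, which bears O5, C7 and N8, and partner B is `[CH2:6]=[CH:4]C(=O)OC`, which bears C4 and C6. As drawn, C7 carries an acetyl group and C4 carries a methyl ester group, while C6 is an unsubstituted methylene end. C7-C4 forms and O5-C6 forms, so a five-membered ring closes in the product.

How did the reasoning run from there? The forecaster reasoned that both substituents pull electron density out of their molecules, and that neither pairing of frontier orbitals would therefore stand out. It reasoned that this should keep the barrier from being very low. The forecaster thought that bringing the acetyl-bearing carbon up to the substituted alkene carbon would cost something extra, so it expected a value somewhat above that of an unencumbered addition of this kind. On the geometry, the forecaster argued that the carbon-carbon bond should normally run ahead of the carbon-oxygen bond in such additions. It reasoned that here the difference would be damped, since the carbon end meets the internal alkene carbon, and that the oxygen would reach the exposed terminal one. The two distances were expected to lie close to each other, with the carbon-carbon one slightly the shorter. The forecaster concluded that a reaction turning two pi bonds into two sigma bonds should release much energy, and that the saddle point should therefore lie on the reactant side with both new bonds still long.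

Now the answers, beginning with the geometry. Is there a true saddle point at all? The optimised structure has a single imaginary frequency of 374i cm-1, and its reacting atoms form a ring of five atoms. How long is the carbon-carbon contact there? The calculation finds a C7-C4 distance of 2.25 Å at the transition state, against a C7-C4 distance of 1.52 Å at the product end of the path. The blind forecast of 2.25 Å for C7-C4 at the transition state came out exactly right, which counts as a hit. What of the oxygen end? It shows an O5-C6 distance of 2.32 Å, to be set beside an O5-C6 distance of 1.46 Å at the product end of the path. On that second distance, the blind forecast of 2.32 Å for O5-C6 at the transition state came out exactly right, which counts as a hit.

Lengths alone do not tell how much bonding exists, and that needs a definition: the bond orders are of Wiberg's kind, in the IAO basis and the charges are IAO charges, at B3LYP-D3(BJ)/def2-SVP. By that count the bond order of C7-C4 at the transition state, 0.26, and that of O5-C6, 0.22, are about the same. How far along its change is each? C7-C4 stands at 27% of its change in bond order at the transition state, and O5-C6 stands at 24% of its change in bond order. On average the two forming bonds stand at 26% of their change in bond order. Concerning the place of the saddle point on the path, the blind forecast that the transition state would be early holds: the saddle point is early.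

What does it cost to get there? A convention has to be fixed beforehand: unless something else is named, an energy here is an electronic energy at ωB97M-V/def2-TZVP on geometries from B3LYP-D3(BJ)/def2-SVP in the gas phase, and a barrier is counted from the separated molecules. At the level of the geometry, the 17.3 kcal/mol of electronic energy to distort partner A, the 4.6 kcal/mol of electronic energy to distort partner B and the electronic interaction energy of -16.4 kcal/mol between them add up to the barrier of 5.5 kcal/mol in electronic energy above the separated molecules at B3LYP-D3(BJ)/def2-SVP in the gas phase. Where does the path end in energy? The computed ring closure has a reaction energy in electronic energy between the separate, relaxed molecules of the two sides at ωB97M-V/def2-TZVP//B3LYP-D3(BJ)/def2-SVP in the gas phase that comes to -51.7 kcal/mol. The remaining question is how high the climb is, and the single-point energies put it at a barrier of 9.8 kcal/mol in electronic energy above the separated molecules at ωB97M-V/def2-TZVP//B3LYP-D3(BJ)/def2-SVP in the gas phase. Here the blind forecast of 13.0 kcal/mol for the barrier in electronic energy above the separated molecules at ωB97M-V/def2-TZVP//B3LYP-D3(BJ)/def2-SVP in the gas phase came out 3.2 kcal/mol too high.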